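Question: from the structures alone, how high is the barrier for inserting `[N:4]#[N:7]` into the central carbon-carbon bond of `N/N=[CH:9]/[CH:6]=O` to give `N/N=C/N=N\C=O`, and what does the transition state look like?

The forecaster thought at once of a four-centred exchange between a single bond and a triple bond, and it reasoned that such an exchange should be very costly. It argued that the orbitals could hardly be aligned for both new bonds at once. It held that dinitrogen would be a poor partner, with a tightly held pi system that would have to be heavily disturbed for bonding to begin. The forecaster reasoned that the carbon-carbon bond to be given up would be strengthened by delocalisation between its two neighbouring groups, and that the two new carbon-nitrogen bonds would repay only part of what is spent on it and on the triple bond. The product was therefore expected to lie well above the reactants. From this the forecaster inferred that the transition state should be late, with the carbon-carbon bond expected to be largely broken and the new carbon-nitrogen bonds expected to be substantially formed. It thought that some polar character might take a little off the barrier.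

Now the structures as drawn. In the reactant, C9 bears the hydrazone nitrogen and C6 bears the aldehyde oxygen, and the two carbons are bonded to each other. In the product, N7 and N4 stand between them. C6-C9 breaks, C6-N4 forms, C9-N7 forms, and the triple bond N4-N7 is drawn as a double bond in the product. The four reacting atoms make a ring of four at the saddle point.

For the geometry of that ring the calculation gives 1.68 Å for C6-N4 and 1.87 Å for C9-N7 and 2.00 Å for C6-C9 at the transition state. On the two new bonds: C9-N7 at the transition state, 1.87 Å, is longer than C6-N4, 1.68 Å. For what follows, charges are IAO charges and bond orders are Wiberg bond orders in the IAO basis, at B3LYP-D3(BJ)/def2-SVP on the data set's geometries. The calculation finds a C6-C9 bond order of 0.42 at the transition state and an N4-N7 bond order of 2.24. On how far each new bond has come: C6-N4 has made 53% of its change in bond order, and C9-N7 has made 46% of its change in bond order. For the bond that is given up, C6-C9 has made 62% of its change in bond order. As an overall figure, on average the three forming and breaking bonds stand at 54% of their change in bond order. The charges in the ring come out as 0.28 e on C6 and -0.13 e on C9.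

The energies need a convention: unless something else is named, an energy here is an electronic energy at B3LYP-D3/TZVP in the gas phase, and a barrier is counted from the separate reactants, each as the data set optimised it on its own. The energies are the RGD1 data set's own, at B3LYP-D3/TZVP; the set assigned the saddle point to this reaction with a trained classifier and reports no path followed from it at a DFT level; bond orders and charges are ours, at B3LYP-D3(BJ)/def2-SVP on the data set's geometries. The calculation gives a 108.8 kcal/mol barrier in electronic energy at B3LYP-D3/TZVP in the gas phase (above the separate reactants, each as the data set optimised it on its own). Between the two sides it gives a reaction energy of 59.4 kcal/mol in electronic energy at B3LYP-D3/TZVP in the gas phase (between the molecules of the two sides, each as the data set optimised it on its own). For the back reaction it gives a reverse barrier of 49.4 kcal/mol in electronic energy at B3LYP-D3/TZVP in the gas phase (above the product as the data set optimised it on its own).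

The verdicts, item by item. On the height: the blind forecast of 85.0 kcal/mol for the barrier in electronic energy at B3LYP-D3/TZVP in the gas phase (above the separate reactants, each as the data set optimised it on its own) came out 23.8 kcal/mol too low. On the bond that breaks: the blind forecast of 2.10 Å for C6-C9 at the transition state came out 0.10 Å too long, which counts as a hit. On the new bond at C9: the forecast of 1.60 Å for C9-N7 came out 0.27 Å too short. On the position of the saddle point: the blind forecast that the transition state would be late does not hold: the transition state is central.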